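`C/[CH:2]=[CH:9]/[CH2:3][CH2:8]/[CH:7]=[CH:6]/c1ccc(F)cc1`

The bond to be made is C2-C6 and the bond to be broken is C3-C8, in the step drawn as `C/[CH:2]=[CH:9]/[CH2:3][CH2:8]/[CH:7]=[CH:6]/c1ccc(F)cc1>>C[C@@H:2]([CH:9]=[CH2:3])[C@@H:6](c1ccc(F)cc1)[CH:7]=[CH2:8]`. C2 carries the methyl group and C6 carries the fluorophenyl ring, and these two atoms are the ones that join. C3 and C8 are the two methylene carbons of the reactant, and they are the atoms that part. In the drawn structures C9-C3 rises to a double bond and C8-C7 rises to a double bond, while C2-C9 drops to a single bond and C7-C6 drops to a single bond. As drawn, from left to right, this step is a Cope rearrangement.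

The geometries belong to one level: the saddle point and the minima on both sides were optimised at B3LYP-D3(BJ)/def2-SVP. At that saddle point the reacting atoms form a ring of six atoms, in a chair. Every other level in this discussion is a single point on those geometries. How high is the barrier at the geometry's own level? What does each of the other levels do to that number, with the structures left as they stand? And what is the energy between reactant and product at each level? Unless something else is named, barriers are counted from the reactant at its lowest located minimum and given in electronic energy, in the gas phase, at B3LYP-D3(BJ)/def2-SVP.

The shifts come before the barriers themselves, and the first concerns the geometry's own level with its dispersion term taken away. At B3LYP-D3(BJ)/def2-SVP, in electronic energy, the D3(BJ) dispersion term lowers the barrier, counted from the reactant at its lowest located minimum, by 6.5 kcal/mol. Another functional and another basis set come in next: in electronic energy in the gas phase, the change from B3LYP-D3(BJ)/def2-SVP to M06-2X/6-31G(d)//B3LYP-D3(BJ)/def2-SVP raises the barrier, counted from the reactant at its lowest located minimum, by 4.1 kcal/mol. With the basis set of the geometry's own level and a further functional, in electronic energy in the gas phase, the change from B3LYP-D3(BJ)/def2-SVP to PBE0-D3(BJ)/def2-SVP//B3LYP-D3(BJ)/def2-SVP raises the barrier, counted from the reactant at its lowest located minimum, by 2.7 kcal/mol. Keeping that functional and changing the basis set, in electronic energy in the gas phase, the change from B3LYP-D3(BJ)/def2-SVP to PBE0-D3(BJ)/def2-TZVP//B3LYP-D3(BJ)/def2-SVP raises the barrier, counted from the reactant at its lowest located minimum, by 1.9 kcal/mol. The remaining single point brings a further functional and a further basis set: in electronic energy in the gas phase, the change from B3LYP-D3(BJ)/def2-SVP to ωB97X-D/6-311+G(d,p)//B3LYP-D3(BJ)/def2-SVP raises the barrier, counted from the reactant at its lowest located minimum, by 5.6 kcal/mol.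

These shifts stand on the barrier at the geometry's own level, and the barriers themselves come in the same order of levels: one set of structures, the saddle point and the minima on both sides as optimised at B3LYP-D3(BJ)/def2-SVP, gives a barrier in electronic energy above the reactant at its lowest located minimum in the gas phase of 34.0 kcal/mol at B3LYP-D3(BJ)/def2-SVP, 40.5 kcal/mol at B3LYP/def2-SVP, 38.1 kcal/mol at M06-2X/6-31G(d), 36.7 kcal/mol at PBE0-D3(BJ)/def2-SVP, 35.9 kcal/mol at PBE0-D3(BJ)/def2-TZVP and 39.6 kcal/mol at ωB97X-D/6-311+G(d,p).

The energy between the two ends of the step comes next, level by level, in that order again. At the head of the series stands a reaction energy that comes to 7.9 kcal/mol between the reactant and the product, each at its lowest located minimum, in electronic energy at B3LYP-D3(BJ)/def2-SVP in the gas phase. Next comes a reaction energy that comes to 12.7 kcal/mol between the reactant and the product, each at its lowest located minimum, in electronic energy at B3LYP/def2-SVP//B3LYP-D3(BJ)/def2-SVP in the gas phase. The calculation then has a reaction energy that comes to 6.5 kcal/mol between the reactant and the product, each at its lowest located minimum, in electronic energy at M06-2X/6-31G(d)//B3LYP-D3(BJ)/def2-SVP in the gas phase. The two single points that share a functional give a reaction energy that comes to 8.2 kcal/mol between the reactant and the product, each at its lowest located minimum, in electronic energy at PBE0-D3(BJ)/def2-SVP//B3LYP-D3(BJ)/def2-SVP in the gas phase and a reaction energy that comes to 7.8 kcal/mol between the reactant and the product, each at its lowest located minimum, in electronic energy at PBE0-D3(BJ)/def2-TZVP//B3LYP-D3(BJ)/def2-SVP in the gas phase. The series closes with a reaction energy that comes to 5.2 kcal/mol between the reactant and the product, each at its lowest located minimum, in electronic energy at ωB97X-D/6-311+G(d,p)//B3LYP-D3(BJ)/def2-SVP in the gas phase.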